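Take the step as drawn and look at the groups on and next to the reacting atoms: `COC(=O)O[C:1]1=[CH:5][C@H:9](c2ccccc2)[N:2]=[N:3][CH2:8]1>>COC(=O)O[C:1](/[CH:5]=[CH:9]/c1ccccc1)=[CH2:8].[N:2]#[N:3]`. As drawn, from left to right, this step is a retro-Diels-Alder loss of dinitrogen from a 3,6-dihydropyridazine to a diene.

What do you see on the left? C9 carries a phenyl group and one hydrogen, and it is a stereocentre. Next to it stands C5, which carries one hydrogen and a double bond to C1. C1 bears the methyl carbonate group through an oxygen atom. C8 is a methylene carbon between C1 and N3. And the nitrogens? N2 and N3 share a double bond, with N2 bonded to C9 and N3 bonded to C8, and this closes a six-membered ring.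

What stands on the right? Two separate molecules: dinitrogen, `N#N`, and the open-chain diene `[CH2:8]=[C:1](/[CH:5]=[CH:9]/c1ccccc1)OC(=O)OC`. The diene has C8 as its methylene end, the methyl carbonate group on the inner carbon C1, and the phenyl group on the far end, C9.

Which bonds are gone? Two break, C9-N2 and C8-N3, and the ring is open. Which are new? No bond joins two atoms that were apart on the left. C9-C5 rises to a double bond, drawn with the phenyl group and C1 trans across it. C1-C8 rises to a double bond as well. C5-C1 drops to a single bond, and it links the two double bonds of the diene. N3-N2, a double bond in the ring, is the triple bond of dinitrogen on the right.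

The energies are electronic, in the gas phase; by reaction energy is meant the difference between the separate, relaxed molecules of the two sides; one set of geometries, optimised at B3LYP-D3(BJ)/def2-SVP, serves both levels. The reaction energy of this step is -43.1 kcal/mol at B3LYP/def2-SVP, -36.3 kcal/mol at B3LYP-D3(BJ)/def2-SVP: a shift of +6.8 kcal/mol. Within the class, over 345 counted steps, the median shift is +3.9 kcal/mol and eight of ten fall between +3.3 kcal/mol and +5.6 kcal/mol; this step is among those counted and lies over that span. As to a further step of the class, its reaction energy at B3LYP/def2-SVP plus 3.9 kcal/mol stands for the one at B3LYP-D3(BJ)/def2-SVP; 1.7 kcal/mol is the margin, as far as that span reaches from the median; it is the shift's spread that the margin measures: how near either level comes to the true value is another matter. Applied to this step, the rule turns -43.1 kcal/mol into -39.2 kcal/mol (plus 3.9 kcal/mol); the calculation at B3LYP-D3(BJ)/def2-SVP has -36.3 kcal/mol, 2.9 kcal/mol away, outside the margin.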